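`C[N:5]1[C:7](=[O:9])[C:2](=[O:4])[CH:3]=[C:8]1c1ccc(C=O)cc1>>C/[N:5]=[C:8](\c1ccc(C=O)cc1)[CH:3]=[C:2]=[O:4].[C-:7]#[O+:9]`

`C[N:5]1[C:7](=[O:9])[C:2](=[O:4])[CH:3]=[C:8]1c1ccc(-c2ccoc2)cc1>>C/[N:5]=[C:8](\c1ccc(-c2ccoc2)cc1)[CH:3]=[C:2]=[O:4].[C-:7]#[O+:9]`

The pair shown is made of two reactions of a single class: each time, from left to right as drawn, a loss of carbon monoxide from a pyrrole-2,3-dione to an imidoylketene.

The single change between the two structures is one substituent on the benzene ring: a formyl group in the formyl member, a 3-furyl group in the 3-furyl member. On the left-hand side of each reaction stands one molecule, built on a five-membered ring. That ring runs through N5, C7, C2, C3 and C8 and closes back on N5. N5 carries a methyl group, C7 and C2 are carbonyl carbons with O9 and O4, C3 bears a hydrogen and is double-bonded to C8, and C8 carries the benzene ring. On the right-hand side stand two molecules. One is an open chain: N5, with its methyl group, is double-bonded to C8, and C8 is joined through C3 to C2, which ends in O4. The other is carbon monoxide, made of C7 and O9, with a formal negative charge on C7 and a formal positive charge on O9. In both members, N5-C7 and C7-C2 break, so the ring is gone and C7 is bonded to O9 alone. N5-C8 rises to a double bond, C2-C3 rises to a double bond, C3-C8 drops to a single bond, and C7-O9 rises to a triple bond. No pair of atoms unbonded on the left-hand side is bonded on the right-hand side. On each side, the changed group stands on the benzene ring, at the carbon opposite the one bonded to C8. It is further off from the atoms whose bonds change: the benzene ring lies between it and C8.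

The reaction energies compared come from the single level B3LYP-D3(BJ)/def2-SVP, for the gas phase; which member has the lower, that is the more negative, reaction energy is said only for differences above 1.0 kcal/mol; for both members the reaction energy is taken between the separate, relaxed molecules of the two sides, right-hand side less left-hand side; structures are not part of the comparison: reactants and products are those of B3LYP-D3(BJ)/def2-SVP, and so are the harmonic frequencies; free energy is meant at 298.15 K, with each molecule as an ideal gas at 1 atm; two product molecules have more free motion than the one reactant had, and only the free energy counts that gain of entropy. In electronic energy, 41.1 kcal/mol is computed as the reaction energy of the formyl member, 42.3 kcal/mol as that of the 3-furyl member; the formyl member's reaction energy is the lower of the two, by 1.2 kcal/mol. In free energy the formyl member shows a reaction energy of 24.3 kcal/mol, the 3-furyl member one of 25.5 kcal/mol; the formyl member's reaction energy is the lower of the two, by 1.2 kcal/mol. Subtracting the formyl member's reaction energy from the 3-furyl member's gives the energy of a formal exchange: the 3-furyl member's reaction forwards, the formyl member's backwards. As the kind of energy changes, the formyl member's reaction energy shifts by -16.8 kcal/mol, the 3-furyl member's by -16.8 kcal/mol; the difference is +1.2 kcal/mol both times: unchanged to the tenth. Within the class (252 counted pairs from 158 reactions), signs aside, the median is 16.5 kcal/mol for a reaction energy's shift and 0.4 kcal/mol for a difference's change, and 0.9 kcal/mol bounds the change in eight pairs out of ten; a lower member is named in electronic energy in 196 pairs; in free energy that member stays lower in 190, gives way in none, and the call is too close in 6; the pairs counted for the class include this pair. If a pair is a new one of this class, the difference in electronic energy is kept as the estimate in free energy, with 0.9 kcal/mol either way covering eight cases out of ten; of the 196 ranked pairs the ranking survives in 190; one reaction energy alone shifts by 16.5 kcal/mol in the median, at least double the 0.4 kcal/mol of a difference; the 0.9 kcal/mol reflects how the differences scatter, not how accurate the harmonic treatment is. In this pair the difference is the same to the tenth at both settings, within the rule's 0.9 kcal/mol; the formyl member stays the lower member, in electronic energy and in free energy.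

How often such an estimate holds was counted on some computed cases of the class; for further cases it may hold less often.

On the same geometries the more reliable ωB97M-V/def2-TZVP gives electronic reaction energies of +30.2 kcal/mol for the formyl member and +31.2 kcal/mol for the 3-furyl member.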